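In `C[C:3](C)([S@@+:8](c1cc(F)cc(F)c1)[CH2-:5])[CH3:9]>>Fc1cc(F)cc([S:8][CH3:5])c1.C[C:3](C)=[CH2:9]`, the bonds to be made and broken are H9-C5, which forms, and H9-C9 and C3-S8, which break. As drawn, from left to right, this step is an alpha',beta elimination of a free sulfonium ylide over five centres, the ylide carbon taking the beta hydrogen, giving an alkene and a sulfide. The reactant `[CH2-:5][S@+:8](c1cc(F)cc(F)c1)[C:3](C)(C)[CH3:9]` is a neutral molecule with formal charges of opposite sign on neighbouring atoms: S8 carries the positive charge and C5, a methylene carbon, the negative one. S8 is a stereocentre as drawn and bears three carbon substituents: C5, the quaternary carbon C3 of a tert-butyl group, and a phenyl ring with two fluorine atoms, both meta to sulfur. C3 bears three methyl groups; C9 is the carbon of one of them, and H9 is one of the three hydrogens on C9. In the neutral sulfide `[CH3:5][S:8]c1cc(F)cc(F)c1`, C5 is a methyl carbon that now bears the former H9, and S8 bears C5 and the ring. In the alkene `[CH2:9]=[C:3](C)C`, C9-C3 rises to a double bond, and C9 is a methylene end. Electronic energies in the gas phase, barriers from the reactant at its lowest located minimum; both levels on geometries from B3LYP-D3(BJ)/def2-SVP. Between M06-2X/def2-TZVP and ωB97M-V/def2-TZVP this step's barrier moves by +1.1 kcal/mol: from 18.3 kcal/mol to 19.4 kcal/mol. The median move among 62 steps of its class computed alike is +1.0 kcal/mol; eight of ten of those steps lie between +0.7 kcal/mol and +1.2 kcal/mol: this step lies inside that span. For a next step computed alike expect the barrier at ωB97M-V/def2-TZVP within 0.3 kcal/mol of its barrier at M06-2X/def2-TZVP plus the class's median: in eight of ten cases or more a counted step stayed within the allowance. By themselves this step's two barriers differ by 1.1 kcal/mol; counting the median in, the sum is 19.3 kcal/mol, the distance 0.1 kcal/mol: within the allowance. This step belongs to the 62 steps counted.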